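Look at the drawing with me: `c1c(c(C#N)cc(-c2nccc(n2)[C:4]([O-:5])=O)c1)OC(C)C.C[CH2:2][Br:9]>>c1(-c2cc(c(OC(C)C)cc2)C#N)nccc(n1)[C:4](=O)[O:5][CH2:2]C.[Br-:9]`. What sits on the reacting atoms? In the substrate, O5 is the anionic oxygen of a carboxylate group. It is bonded to C4, and C4 carries a second oxygen and stands on a ring. That ring holds two nitrogen atoms. In the bromoethane, C2 is a methylene carbon that carries Br9, two hydrogens and a methyl group.

In kind, the step is a substitution of halide by a carboxylate.

Now, which bonds have to change? You need O5-C2 as the new bond, and C2-Br9 breaks, which leaves bromide as an anion. In the product, C4 and O5 belong to an ethyl ester group. You can now put two questions: how long are both bonds at the transition state, and how large is the barrier?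

Take the lengths. The optimised transition state has O5-C2 of length 2.05 Å and C2-Br9 at 2.52 Å at the saddle. Beside these numbers you can set C2-Br9 at 1.99 Å at the start of the path and O5-C2 at 1.46 Å at the product end.

One note for what comes next: GFN2-xTB provided the Wiberg bond orders and the charges. How much of each bond is there at the saddle point? You find O5-C2 with a bond order of 0.30 in the transition state and C2-Br9 with a bond order of 0.50. What about the neighbouring bond on the carboxylate side? The same structure has C4-O5 with a bond order of 1.41.

Which partner gives electrons? In the calculation, the substrate has given up charge at the transition state, and the bromoethane has taken up charge at the transition state.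

That leaves the height. A neural network potential named OrbMol v2 provided the energies and structures. Keep in mind the setting: gas-phase electronic energy, with barriers counted from the partners' complex, unless noted. For this step the computation returns a barrier of 15.3 kcal/mol. The path was followed from a single starting conformer. The potential was built to copy ωB97M-V in def2-TZVPD.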